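`N#C[C:3]1=[C:1](c2ccc(F)cc2)[C@H:2]2O[C@@H:4]1[CH:5]=[CH:7]2`

Start with the drawing. An oxygen bridge links C2 and C4, the two bridgehead carbons, and each of them carries one hydrogen. C2 is joined to C1, which carries a para-fluorophenyl group. C4 is joined to C3, which carries the cyano group. C1 and C3 share a double bond, so both substituents are on the same alkene. The other bridge is a plain alkene made of C5 and C7, with one hydrogen on each carbon. C7 is bonded to C2, and C5 is bonded to C4.

The step as drawn is `N#C[C:3]1=[C:1](c2ccc(F)cc2)[C@H:2]2O[C@@H:4]1[CH:5]=[CH:7]2>>N#C[c:3]1[c:1](-c2ccc(F)cc2)[cH:2]o[cH:4]1.[CH:7]#[CH:5]`. The step drawn here, read from left to right, is a retro-Diels-Alder loss of an alkyne from a 7-oxanorbornadiene to a furan.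

Reading the two sides against each other, C2-C7 breaks and C4-C5 breaks. One molecule goes in and two come out. The five-membered ring holding the oxygen, C1, C2, C3 and C4 stays and becomes the furan `N#C[c:3]1[cH:4]o[cH:2][c:1]1-c1ccc(F)cc1`, with its two substituents still on C1 and C3. In that ring, C1-C3 drops to a single bond, while C2-C1 and C3-C4 each rise to a double bond. C5 and C7 leave as the alkyne `C#C`.

A chemist planning this step has some plain questions. How much energy does it take to reach the saddle point? Does that figure stay put when the energy method changes and the structures are held fixed? Does a solvent around the molecule move it? And where does the step end, relative to the starting material?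

Before any figure, the ground rules: barriers are counted from the reactant at its lowest located minimum; unless something else is named they are given in electronic energy, in the gas phase, at ωB97M-V/def2-TZVP//B3LYP-D3(BJ)/def2-SVP. On that footing the calculation arrives at a 43.6 kcal/mol barrier in electronic energy above the reactant at its lowest located minimum at ωB97M-V/def2-TZVP//B3LYP-D3(BJ)/def2-SVP in the gas phase.

Now keep the structures and swap the method used for the energy. Side by side, the barrier in electronic energy above the reactant at its lowest located minimum in the gas phase, always with the saddle point and the minima on both sides as optimised at B3LYP-D3(BJ)/def2-SVP, comes to 40.1 kcal/mol at B3LYP-D3(BJ)/def2-SVP, 43.5 kcal/mol at M06-2X/6-31G(d), 44.5 kcal/mol at PBE0-D3(BJ)/def2-TZVP, 45.1 kcal/mol at ωB97X-D/6-311+G(d,p) and 43.6 kcal/mol at ωB97M-V/def2-TZVP. Each of these can be set against the method that produced the geometries. Taking them one at a time, going from B3LYP-D3(BJ)/def2-SVP to M06-2X/6-31G(d)//B3LYP-D3(BJ)/def2-SVP, in electronic energy in the gas phase, raises the barrier, counted from the reactant at its lowest located minimum, by 3.4 kcal/mol. Against that same reference, going from B3LYP-D3(BJ)/def2-SVP to PBE0-D3(BJ)/def2-TZVP//B3LYP-D3(BJ)/def2-SVP, in electronic energy in the gas phase, raises the barrier, counted from the reactant at its lowest located minimum, by 4.4 kcal/mol. And against it once again, going from B3LYP-D3(BJ)/def2-SVP to ωB97X-D/6-311+G(d,p)//B3LYP-D3(BJ)/def2-SVP, in electronic energy in the gas phase, raises the barrier, counted from the reactant at its lowest located minimum, by 5.0 kcal/mol.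

For the first solvent, going from the gas phase to a conductor-like polarizable continuum model of acetonitrile at B3LYP-D3(BJ)/def2-SVP, in electronic energy, moves the barrier, counted from the reactant at its lowest located minimum, by 0.1 kcal/mol, which counts as about the same, and going from the gas phase to the SMD (solvation model based on density) continuum model of acetonitrile at B3LYP-D3(BJ)/def2-SVP, in electronic energy, raises the barrier, counted from the reactant at its lowest located minimum, by 1.5 kcal/mol. For the second solvent, going from the gas phase to a conductor-like polarizable continuum model of toluene at B3LYP-D3(BJ)/def2-SVP, in electronic energy, moves the barrier, counted from the reactant at its lowest located minimum, by 0.1 kcal/mol, which counts as about the same, and going from the gas phase to the SMD (solvation model based on density) continuum model of toluene at B3LYP-D3(BJ)/def2-SVP, in electronic energy, raises the barrier, counted from the reactant at its lowest located minimum, by 1.7 kcal/mol.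

That leaves the other end of the path, with the furan and the alkyne formed. The path ends at a reaction energy of 13.9 kcal/mol in electronic energy between the minima at the two ends of the path at B3LYP-D3(BJ)/def2-SVP in the gas phase. The step shows a reaction energy of 15.4 kcal/mol in electronic energy between the minima at the two ends of the path at ωB97M-V/def2-TZVP//B3LYP-D3(BJ)/def2-SVP in the gas phase.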